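How close did a forecast made from the drawn structures alone come to the calculated barrier and transition state of this step?

Let us take it slowly, in the order a reader of the structures would. The forecaster could see the structures, the bonds that change, the level, the medium and what was asked; it could not see a single number from the calculation. The structures it had in front of it are these: `CC/[N:3]=[C:5](\C)[O:7][C:1](=O)c1cccc(Cl)c1>>CC[N:3]([C:5](C)=[O:7])[C:1](=O)c1cccc(Cl)c1`.

The step drawn here, read from left to right, is a Mumm rearrangement.

Read the left side atom by atom. N3 carries the ethyl group and a double bond to C5. C5 also bears a methyl group and O7. O7 is joined to C1, the carbonyl carbon of a benzoyl group with chlorine at the meta position of its ring. On the right side, N3 is bonded to the ethyl group, to C5 and to C1, and C5 has a double bond to O7. So N3-C1 forms and O7-C1 breaks, while C5-O7 rises to a double bond and C5-N3 drops to a single bond.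

Now follow the forecaster's thinking. The forecaster pictured N3 attacking C1 while O7 let go of that same carbon. It reasoned that the acyl group would have to pass through a tight cyclic arrangement of N3, C5, O7 and C1. The forecaster argued that the angles forced on those atoms would push the barrier up. It reasoned that the meta-chlorophenyl group would pull electron density from C1 and make it a somewhat better electrophile; it expected this to lower the barrier a little. At the transition state the forecaster expected both bonds to be long and of comparable length. It reasoned that addition and departure would happen together, with C1 roughly midway between planar and tetrahedral. The stretched O7-C1 should be the shorter of the two, and the transition state should sit near the middle of the path.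

With that in hand, let us leave the forecast and open the calculation. Unless the sentence names something else, read every energy as electronic energy at PBE0-D3(BJ)/def2-TZVP on geometries from B3LYP-D3(BJ)/def2-SVP in the gas phase and every barrier as measured from the minimum at the reactant end of the path.

The height of the step comes before anything else, and the calculation gives a barrier of 16.2 kcal/mol above the minimum at the reactant end of the path, in electronic energy at PBE0-D3(BJ)/def2-TZVP//B3LYP-D3(BJ)/def2-SVP in the gas phase. The blind forecast of 27.0 kcal/mol for the barrier in electronic energy above the minimum at the reactant end of the path at PBE0-D3(BJ)/def2-TZVP//B3LYP-D3(BJ)/def2-SVP in the gas phase turned out 10.8 kcal/mol too high. Across the whole step we then have a reaction energy of -15.3 kcal/mol between the minima at the two ends of the path, in electronic energy at PBE0-D3(BJ)/def2-TZVP//B3LYP-D3(BJ)/def2-SVP in the gas phase.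

Now look at the structure at the top of that climb, which has a single imaginary frequency of 363i cm-1. Start with the bond that forms. For the finished bond the calculation has N3-C1 measuring 1.42 Å at the product end of the path. Next comes N3-C1 measuring 1.84 Å at the transition state. The forecast of 1.92 Å for N3-C1 turned out 0.08 Å too long, which counts as a hit.

Turn to the bond that breaks, which opens the path with O7-C1 measuring 1.39 Å at the reactant end of the path. Next comes O7-C1 measuring 1.72 Å at the transition state. The forecast of 1.84 Å for O7-C1 turned out 0.12 Å too long, which counts as a hit.

How far has each bond come at that point? Lengths are one answer, and bond orders are another. By bond order is meant the Wiberg bond order in the IAO basis, by charge the IAO charge, at B3LYP-D3(BJ)/def2-SVP. The two bonds being exchanged carry a bond order of 0.46 for N3-C1 at the transition state and a bond order of 0.51 for O7-C1. At C5 the structure has a bond order of 1.27 for C5-O7 and a bond order of 1.56 for C5-N3.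

The charges are worth reading in pairs, atom by atom. For the attacking atom, the pair is N3 with a charge of -0.33 e at the reactant end of the path and N3 with a charge of -0.25 e at the transition state. For the departing atom, it is O7 with a charge of -0.35 e at the reactant end of the path and O7 with a charge of -0.43 e at the transition state.

Next, the motion over the top of the barrier. N3-C1 makes up 46% of the stretching of the two forming and breaking bonds in the imaginary mode, and O7-C1 makes up 54% of the stretching of the two forming and breaking bonds in the imaginary mode. The calculation also gives a synchronicity of 0.96 at the transition state. O7-C1 and N3-C1 are about equally far along at the transition state.

Last, the progress of each bond along the path. N3-C1 has covered 43% of the way to its product bond order at the transition state, and O7-C1 has covered 46% of the way to its product bond order. On average the two forming and breaking bonds stand at 45% of their change in bond order. The blind forecast that the transition state would be central holds: this is a central transition state.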